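Two new bonds have to be made in `Br[C:5](=[CH2:3])[CH:9]=[O:8].CCO[CH:6]=[CH2:1]>>CCO[C@@H:6]1[O:8][CH:9]=[C:5](Br)[CH2:3][CH2:1]1`: C3-C1 and O8-C6. Nothing breaks outright; what gives way are double bonds. C3-C5 drops to a single bond. C9-O8 drops to a single bond. C1-C6 drops to a single bond. C5-C9, a single bond in the starting aldehyde, rises to a double bond. That makes three double bonds on the left of the arrow and one on the right, with the two new single bonds making up the count.

Now the starting materials. In `[CH2:3]=[C:5](Br)[CH:9]=[O:8]`, C9 carries the oxygen O8 and is joined to C5, which bears the bromine, and C5 also carries the methylene end C3. So the chain C3, C5, C9, O8 is four atoms long, with a double bond at each end. The other partner, `[CH2:1]=[CH:6]OCC`, brings two atoms: the methylene end C1 and C6, which carries the ethoxy group. Four atoms and two atoms: this is the hetero-Diels-Alder way of building a ring.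

The product `CCO[C@H:6]1[CH2:1][CH2:3][C:5](Br)=[CH:9][O:8]1` has a ring of six atoms, running O8, C9, C5, C3, C1, C6 and back to O8. The drawing fixes the connections: the methylene ends C1 and C3 are bonded to each other, and C6 is bonded to O8. That leaves C6 holding two oxygens, the ring oxygen and the ethoxy oxygen, and it is the one stereocentre in the product. The bromine stays on C5, which is now part of the ring double bond to C9.

At the saddle point the reacting atoms form a ring of six atoms, and the shape is endo.

Energies are electronic, at B3LYP-D3(BJ)/def2-SVP; the barrier is counted from the complex of the two partners; each number in a solvent rests on single points at the gas-phase geometries and is set against the gas phase; 0.5 kcal/mol or less counts as about the same. For this step the calculation gives a barrier of 12.2 kcal/mol in the gas phase. The ring that closes here holds one oxygen, O8, and five carbons. In acetonitrile the conductor-like model lowers the barrier by 2.0 kcal/mol and SMD lowers it by 2.4 kcal/mol. The ethyl end of the ethoxy group is a bystander in the drawing, with none of its bonds changing. In toluene the conductor-like model lowers the barrier by 1.0 kcal/mol and SMD lowers it by 1.4 kcal/mol. The carbon-bromine bond on C5 is likewise untouched in the drawn reaction. Acetonitrile leaves the barrier 1.0 kcal/mol below where toluene leaves it, both in the conductor-like model. By charge is meant the IAO charge. The labelled atoms are C1, C3, C5, C6, C9 and O8 as drawn: at them C3-C1 forms, O8-C6 forms, C5-C9 rises to a double bond, C3-C5 drops to a single bond, C9-O8 drops to a single bond and C1-C6 drops to a single bond. Signs aside, the labelled atoms bear 0.11 e more charge at the transition state than at the reactant end of the path. Take 100 steps computed alike whose labelled atoms bear over 0.10 e more charge, signs aside, at the transition state: acetonitrile in the conductor-like model lowers the barrier in 64 of them, leaves it about the same in 20 and raises it in 16; this step is among the 64 with the lower barrier; in SMD acetonitrile lowers this step's barrier.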